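`Fc1cc(F)cc([C:3]#[N+:5][CH-:1][C:6](C(F)(F)F)=[CH2:4])c1`

The one bond we have to make is C3-C4, and we read it off the board: `Fc1cc(F)cc([C:3]#[N+:5][CH-:1][C:6](C(F)(F)F)=[CH2:4])c1>>Fc1cc(F)cc([C:3]2=[N:5][CH:1]=[C:6](C(F)(F)F)[CH2:4]2)c1`. No bond breaks outright as drawn. The remaining work is a reshuffling of multiple bonds: C3-N5 stands triple on the left and double on the right, C6-C4 drops to a single bond, and C1-C6 rises to a double bond. As drawn, from left to right, this step is a 1,5-electrocyclisation of a C-vinyl nitrile ylide. The product is a five-membered ring.

Now the neighbours. C3 carries the difluorophenyl ring, C6 carries the trifluoromethyl group, and C4 is a methylene end with only hydrogens on it. C1 has the formal negative charge and N5 the formal positive one. Several questions stand on the board. How long is the new bond at the transition state? How far has it come there, and what do the other bonds look like at that point? Does charge pass between the two ends of the new bond? How high is the climb, and where do we land?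

Let us fix our terms: by bond order is meant the Wiberg bond order in the IAO basis, by charge the IAO charge, at B3LYP-D3(BJ)/def2-SVP. The optimised structure has C3-C4 at 2.46 Å at the transition state, and the path ends with C3-C4 at 1.51 Å at the product end of the path. In bond order we find C3-C4 with a bond order of 0.32 at the transition state, and C3-C4 has made 25% of its change in bond order. Around the carbon side of the ring we read C1-C6 with a bond order of 1.31 and C6-C4 with a bond order of 1.54. The two bonds at nitrogen show C3-N5 with a bond order of 1.88 and C1-N5 with a bond order of 1.41. Where does this structure lie between the two ends? The saddle point is early, and the path has a single stage.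

What about charge at the two ends of the new bond? We start with a charge of -0.03 e on C3 at the reactant end of the path and a charge of -0.29 e on C4. Then come a charge of 0.05 e on C3 at the transition state and a charge of -0.32 e on C4.

Now the energies, and our convention for them: unless the sentence names something else, read every energy as electronic energy with zero-point energy at ωB97M-V/def2-TZVP on geometries from B3LYP-D3(BJ)/def2-SVP in the gas phase and every barrier as measured from the minimum at the reactant end of the path. The calculation arrives at a barrier that comes to 9.5 kcal/mol above the minimum at the reactant end of the path, in electronic energy with zero-point energy at ωB97M-V/def2-TZVP//B3LYP-D3(BJ)/def2-SVP in the gas phase. The step ends with a reaction energy that comes to -50.9 kcal/mol between the minima at the two ends of the path, in electronic energy with zero-point energy at ωB97M-V/def2-TZVP//B3LYP-D3(BJ)/def2-SVP in the gas phase.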